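`Cl[C:7]1=[CH:5][CH:2]=[CH:9]CC1.COC(=O)[CH:4]=[CH2:6]`

Let us start with the ring of six reacting atoms at the saddle point: C7, C5, C2 and C9 from the diene, C4 and C6 from the alkene. We draw the two partners side by side, the diene `Cl[C:7]1=[CH:5][CH:2]=[CH:9]CC1` and the acrylate `COC(=O)[CH:4]=[CH2:6]`. C7 carries the chlorine, and C9 is the other end of the diene, held s-cis inside its carbocycle. C4 carries the ester group, and C6 is the methylene end.

Now we read the product, `COC(=O)[C@H:4]1[C@H:9]2CC[C@:7](Cl)([CH:5]=[CH:2]2)[CH2:6]1`. C7-C6 forms and C9-C4 forms, so the chlorine-bearing carbon joins the methylene end and the ester-bearing carbon joins C9. C7-C5 drops to a single bond, C2-C9 drops to a single bond, and C6-C4 drops to a single bond. C5-C2 rises to a double bond. The approach we are looking at is the exo one.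

The saddle point and the minima on both sides were optimised at B3LYP-D3(BJ)/def2-SVP; the other levels are single points on those same geometries. What we ask at the board is this: how high is the barrier at each level, what does each level give for the reaction energy, and how large is each shift against the geometry's own level?

We need a convention: what follows is electronic energy at B3LYP-D3(BJ)/def2-SVP in the gas phase wherever nothing else is named, with each barrier counted from the separated molecules.

For the climb to the saddle point, on the geometries optimised at B3LYP-D3(BJ)/def2-SVP, the saddle point's and those of the minima on both sides, the barrier in electronic energy above the separated molecules in the gas phase comes to 10.9 kcal/mol at B3LYP-D3(BJ)/def2-SVP, 16.3 kcal/mol at ωB97X-D/def2-SVP and 20.4 kcal/mol at ωB97X-D/def2-TZVP.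

Next we turn to the reaction energies, in the same order of levels. The geometry's own level yields a -37.2 kcal/mol reaction energy in electronic energy between the separate, relaxed molecules of the two sides at B3LYP-D3(BJ)/def2-SVP in the gas phase. The first single point comes out as a -43.9 kcal/mol reaction energy in electronic energy between the separate, relaxed molecules of the two sides at ωB97X-D/def2-SVP//B3LYP-D3(BJ)/def2-SVP in the gas phase. The second single point has a -36.9 kcal/mol reaction energy in electronic energy between the separate, relaxed molecules of the two sides at ωB97X-D/def2-TZVP//B3LYP-D3(BJ)/def2-SVP in the gas phase.

That leaves the shifts of the barrier. For the first of the single-point levels, in electronic energy in the gas phase, the change from B3LYP-D3(BJ)/def2-SVP to ωB97X-D/def2-SVP//B3LYP-D3(BJ)/def2-SVP raises the barrier, counted from the separated molecules, by 5.3 kcal/mol. For the second, in electronic energy in the gas phase, the change from B3LYP-D3(BJ)/def2-SVP to ωB97X-D/def2-TZVP//B3LYP-D3(BJ)/def2-SVP raises the barrier, counted from the separated molecules, by 9.5 kcal/mol.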